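Let us start with what is drawn on the board, `c1ccc([C:1]#[C:6][CH2:7][O:9][CH:2]=[CH2:8])cc1`. A phenyl ring sits on C1, the outer carbon of the alkyne. C6, the other alkyne carbon, carries the methylene C7, and C7 is bonded to the ether oxygen O9. On the other side of O9 stands a vinyl group, C2 and then the terminal methylene C8. The product is `c1ccc([C:1]([CH2:8][CH:2]=[O:9])=[C:6]=[CH2:7])cc1`. To get there, C8-C1 forms and O9-C7 breaks. C2-O9 rises to a double bond and C7-C6 rises to a double bond, while C8-C2 drops to a single bond and C1-C6 drops from a triple to a double bond. The atoms C1, C6, C7, O9, C2 and C8 close a ring of six at the transition state.

What would one say with the marker alone? The forecaster reasoned that a carbonyl group is very strong, so the reaction should release energy. It thought the allene would cost something against the alkyne. It reasoned that the phenyl group would stabilise both sides and that the balance should hardly shift. For the barrier, the forecaster argued that the alkyne would have to bend out of linearity, so the shift should be harder than with an alkene in its place. It expected the phenyl group on C1 to delocalise whatever character develops there, which should ease the climb somewhat.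

Now we need energies, and a convention for them: unless something else is named, an energy here is an electronic energy at ωB97M-V/def2-TZVP on geometries from B3LYP-D3(BJ)/def2-SVP in the gas phase, and a barrier is counted from the reactant at its lowest located minimum. For the saddle point we write down a barrier of 34.2 kcal/mol in electronic energy above the reactant at its lowest located minimum at ωB97M-V/def2-TZVP//B3LYP-D3(BJ)/def2-SVP in the gas phase. The blind forecast of 30.0 kcal/mol for the barrier in electronic energy above the reactant at its lowest located minimum at ωB97M-V/def2-TZVP//B3LYP-D3(BJ)/def2-SVP in the gas phase was 4.2 kcal/mol too low. Turning to the two sides of the arrow, the blind forecast of -17.0 kcal/mol for the reaction energy in electronic energy between the separate, relaxed molecules of the two sides at ωB97M-V/def2-TZVP//B3LYP-D3(BJ)/def2-SVP in the gas phase was 3.2 kcal/mol too high.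

That same saddle point carries other numbers as well. We go through the kinds of energy one by one. To begin, going from electronic energy to electronic energy with zero-point energy at B3LYP-D3(BJ)/def2-SVP in the gas phase lowers the barrier, counted from the reactant at its lowest located minimum, by 2.0 kcal/mol. Next, going from electronic energy to enthalpy at B3LYP-D3(BJ)/def2-SVP in the gas phase lowers the barrier, counted from the reactant at its lowest located minimum, by 2.3 kcal/mol. The free energy of activation is the difference in free energy between the saddle point and the reactant, thermal and entropic terms included. In that kind of energy the board gets a barrier of 33.8 kcal/mol in free energy (harmonic, 1 atm) above the reactant at its lowest located minimum at ωB97M-V/def2-TZVP//B3LYP-D3(BJ)/def2-SVP in the gas phase. With the low modes treated differently we have a barrier of 33.1 kcal/mol in free energy (low modes after Grimme, 1 atm) above the reactant at its lowest located minimum at ωB97M-V/def2-TZVP//B3LYP-D3(BJ)/def2-SVP in the gas phase. At the other standard state there is a barrier of 33.1 kcal/mol in free energy (low modes after Grimme, 1 M) above the reactant at its lowest located minimum at ωB97M-V/def2-TZVP//B3LYP-D3(BJ)/def2-SVP in the gas phase.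

Then the level of theory, with the geometries left as they are: on the geometries optimised at B3LYP-D3(BJ)/def2-SVP, the saddle point's and those of the minima on both sides, the barrier in electronic energy above the reactant at its lowest located minimum in the gas phase comes to 29.5 kcal/mol at B3LYP-D3(BJ)/def2-SVP, 27.9 kcal/mol at B3LYP-D3(BJ)/def2-TZVP, 30.5 kcal/mol at PBE0-D3(BJ)/def2-TZVP, 36.2 kcal/mol at ωB97X-D/def2-SVP and 34.2 kcal/mol at ωB97M-V/def2-TZVP. Against the geometry's own level, in electronic energy in the gas phase, the change from B3LYP-D3(BJ)/def2-SVP to B3LYP-D3(BJ)/def2-TZVP//B3LYP-D3(BJ)/def2-SVP lowers the barrier, counted from the reactant at its lowest located minimum, by 1.6 kcal/mol. With another functional, in electronic energy in the gas phase, the change from B3LYP-D3(BJ)/def2-SVP to PBE0-D3(BJ)/def2-TZVP//B3LYP-D3(BJ)/def2-SVP raises the barrier, counted from the reactant at its lowest located minimum, by 1.1 kcal/mol. And finally, in electronic energy in the gas phase, the change from B3LYP-D3(BJ)/def2-SVP to ωB97X-D/def2-SVP//B3LYP-D3(BJ)/def2-SVP raises the barrier, counted from the reactant at its lowest located minimum, by 6.7 kcal/mol.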